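What the forecaster could see was the drawn step and its list of changing bonds, along with the level and the medium; what it could not see was any number of the calculation. The step as drawn is `NC([C:6](O)=[O:7])[CH:3]([OH:2])[CH2:9]N>>NC([C:6](O)([OH:7])[CH2:9]N)[CH:3]=[O:2]`. On the left, C3 carries the hydroxyl group O2-H2 and the aminomethyl carbon C9, and a neighbouring carbon bearing an amino group links C3 to the carboxylic acid carbon C6. On the right, C9 is bonded to C6, C6 carries two hydroxyl groups, and C3 is an aldehyde carbon. C9-C6 forms, O7-H2 forms, C3-C9 breaks and O2-H2 breaks. C3-O2 rises to a double bond, and C6-O7 drops to a single bond. The reacting atoms C9, C6, O7, H2, O2 and C3 form a ring of six atoms at the transition state.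

The forecaster reasoned that C9 would move much as in a retro-aldol cleavage coupled to readdition at a carbonyl. It thought the acid carbon a weak target for that readdition, since that carbon would already be stabilized by its own hydroxyl group. The forecaster pictured C9 bonded in part to two partners at once, with its substituents bending through a nearly trigonal arrangement. The proton relay should ease the cost somewhat, since O2 would become a carbonyl oxygen while O7 became a hydroxyl oxygen. The forecaster judged such a combined shift costly all the same, with no base or solvent to carry the proton separately. The forecaster reasoned that reactant and product would lie close in energy, since the step would trade an acid and a secondary alcohol for an aldehyde and a gem-diol. It concluded that the transition state should be central, with C3-C9 clearly stretched and the proton between the two oxygens, a little closer to O7.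

Now the computed energies. Unless something else is named, an energy here is an electronic energy at ωB97M-V/def2-TZVP on geometries from B3LYP-D3(BJ)/def2-SVP in the gas phase, and a barrier is counted from the minimum at the reactant end of the path. For the step as a whole, the calculation gives a reaction energy of 12.6 kcal/mol in electronic energy between the minima at the two ends of the path at ωB97M-V/def2-TZVP//B3LYP-D3(BJ)/def2-SVP in the gas phase. At this level the product lies further above the reactant than the forecaster's guess of close energies implied. The climb itself comes to a barrier of 73.1 kcal/mol in electronic energy above the minimum at the reactant end of the path at ωB97M-V/def2-TZVP//B3LYP-D3(BJ)/def2-SVP in the gas phase. The blind forecast of 55.0 kcal/mol for the barrier in electronic energy above the minimum at the reactant end of the path at ωB97M-V/def2-TZVP//B3LYP-D3(BJ)/def2-SVP in the gas phase was 18.1 kcal/mol too low.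

The geometry comes next, and the breaking carbon-carbon bond goes from a C3-C9 distance of 1.54 Å at the reactant end of the path to a C3-C9 distance of 2.26 Å at the transition state. The forecast of 2.15 Å for C3-C9 was 0.11 Å too short, which counts as a hit. On the oxygen that receives the proton, the optimised structures have an O7-H2 distance of 0.97 Å at the product end of the path and an O7-H2 distance of 1.06 Å at the transition state. The forecast of 1.15 Å for O7-H2 was 0.09 Å too long, which counts as a hit. The hydroxyl bond at O2 goes from an O2-H2 distance of 0.97 Å at the reactant end of the path to an O2-H2 distance of 1.47 Å at the transition state. The new carbon-carbon bond has a C9-C6 distance of 1.55 Å at the product end of the path and a C9-C6 distance of 2.33 Å at the transition state.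

By bond order is meant the Wiberg bond order in the IAO basis, by charge the IAO charge, at B3LYP-D3(BJ)/def2-SVP. How far has each bond come? The two carbon-carbon bonds appear as C9-C6 with a bond order of 0.29 at the transition state and C3-C9 with a bond order of 0.34. C9-C6 has covered 31% of the way to its product bond order, and C3-C9 has covered 65% of the way to its product bond order. At the transition state, C9-C6 is less advanced than C3-C9. The two bonds to the proton appear as O7-H2 with a bond order of 0.61 at the transition state and O2-H2 with a bond order of 0.24. O7-H2 has covered 75% of the way to its product bond order, and O2-H2 has covered 76% of the way to its product bond order. At the transition state, O2-H2 and O7-H2 are about equally far along. Along the path O2-H2 and O7-H2 change together. Along the path O7-H2 changes before C9-C6. The two carbon-oxygen bonds stand as C3-O2 with a bond order of 1.46 at the transition state and C6-O7 with a bond order of 1.24. The migrating carbon carries -0.15 e on C9 at the reactant end of the path and -0.28 e on C9 at the transition state. The acid carbon that receives it carries 0.49 e on C6 at the reactant end of the path and 0.43 e on C6 at the transition state. Along the path the bonds change in one stage. The step has a synchronicity of 0.83 at the transition state. The four forming and breaking bonds have made 62% of their change in bond order on average at the transition state. The blind forecast that the transition state would be central does not hold: the transition state is late.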